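Student: What happens to the ring in this step, `CC[C:9]1=[C:7](OC)[CH2:5][O:2][C:3](=O)[CH2:8]1>>CC[C:9]([C:7](OC)=[CH2:5])=[CH2:8].O=[C:3]=[O:2]`?

Tutor: Start with what sits on the atoms that react. C9 carries an ethyl group and C7 a methoxy group, and a double bond joins these two carbons. C5 and C8 are methylene carbons with two hydrogens each: C5 is bonded to C7, and C8 is bonded to C9. C3 is a carbonyl carbon, with a doubly bonded oxygen outside the ring, and O2 is the ring oxygen that links C3 to C5. The reactant `CC[C:9]1=[C:7](OC)[CH2:5][O:2][C:3](=O)[CH2:8]1` is a single six-membered ring, and its atoms run C9, C7, C5, O2, C3, C8.

The step drawn here, read from left to right, is a retro-hetero-Diels-Alder loss of carbon dioxide from a 3,6-dihydro-2-pyranone to a diene.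

Now the bonds, one by one. Two bonds break, C8-C3 and C5-O2, and the ring opens into two fragments. No bond forms between atoms that were apart in the reactant. The other four ring bonds all stay, and each changes its order. C8-C9 rises to a double bond, C7-C5 rises to a double bond, and C9-C7 drops to a single bond. These three bonds make up the chain of the diene `[CH2:8]=[C:9](CC)[C:7](=[CH2:5])OC`, which has methylene ends at C8 and C5, with the ethyl group on C9 and the methoxy group on C7. O2-C3 rises to a double bond, and C3 now bears two doubly bonded oxygens in `O=C=O`. No ring remains in either product. No hydrogen moves, and the ethyl and methoxy groups take part in none of the six bond changes.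

In this class one molecule passes through the saddle point; level, geometries and harmonic frequencies: B3LYP-D3(BJ)/def2-SVP, gas phase; both barriers count from the reactant at its lowest located minimum. Vibrations keep half a quantum each even at absolute zero: the zero-point energy; its change on the way to the saddle point goes into the barrier. This reaction's barrier: 36.4 kcal/mol in electronic energy, 34.5 kcal/mol with zero-point energy; the correction is -1.9 kcal/mol. 491 reactions counted for the class: a median correction of -2.5 kcal/mol, four in five between -2.8 kcal/mol and -2.1 kcal/mol. A margin of 0.4 kcal/mol around the electronic barrier less 2.5 kcal/mol took in at least four in five of these reactions: keep it for a further reaction. For this reaction the median correction gives 33.9 kcal/mol, the computed barrier 34.5 kcal/mol: a gap of 0.6 kcal/mol, outside the margin.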